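The ring of atoms in which the bonds change is read from the drawn reaction, `COC(=O)[C:8](C#N)=[N+:1]=[N-:3].CC(=O)[C:7]#[CH:5]>>COC(=O)[C@:8]1(C#N)[N:1]=[N:3][C:7](C(C)=O)=[CH:5]1`, and at the saddle point it has five members: C8, N1, N3, C7 and C5. As drawn, from left to right, this step is a 1,3-dipolar cycloaddition of a diazo compound to an alkyne.

The diazo compound is `COC(=O)[C:8](C#N)=[N+:1]=[N-:3]`. Its carbon, C8, carries a methyl ester group and a cyano group. C8 is drawn with a double bond to N1, which bears a formal plus charge, and N1 is drawn with a double bond to the end nitrogen, N3, which bears a formal minus charge. The alkyne is `[CH:5]#[C:7]C(C)=O`. Its triple bond joins C5 and C7. C5 is the terminal carbon and carries one hydrogen, while C7 carries an acetyl group.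

The drawn reaction pairs C8 with C5 and N3 with C7. Two new bonds form, C8-C5 and N3-C7. On the diazo side, C8-N1 drops to a single bond. On the alkyne side, C5-C7 drops to a double bond. N1 and N3 are drawn doubly bonded on both sides of the arrow. The formal charges on N1 and N3 are gone from the drawn product, `COC(=O)[C@@:8]1(C#N)[CH:5]=[C:7](C(C)=O)[N:3]=[N:1]1`. What is new in it is a five-membered ring of two nitrogens and three carbons. C8 now bears four different partners, the ester group, the cyano group, N1 and C5, and is a stereocentre with the configuration as drawn. C7 bears the acetyl group, N3 and its double bond to C5, and C5 keeps its hydrogen.

Both barriers count from the separated molecules, at B3LYP-D3(BJ)/def2-SVP in the gas phase, with geometries and harmonic frequencies of that level; in this class two molecules meet at the saddle point. The energy that vibrations keep at absolute zero, the zero-point energy, differs between starting point and saddle point: that difference is added. This reaction's barrier: 13.9 kcal/mol in electronic energy, 14.4 kcal/mol with zero-point energy; the correction is +0.5 kcal/mol. 227 reactions of the class are counted: their median correction is +0.8 kcal/mol, and four of five run from +0.5 kcal/mol to +1.2 kcal/mol. What to try on a further reaction of the class: add 0.8 kcal/mol, allow a margin of 0.4 kcal/mol; at least four cases in five stayed inside that. For this reaction the sum is 14.7 kcal/mol, the computed barrier 14.4 kcal/mol: a gap of 0.3 kcal/mol, inside the margin.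

How often such an estimate holds was counted on some computed cases of the class; for further cases it may hold less often.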